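What separates the two computed barriers of this step, and what should I allow for on a next step of its class?

Begin with the groups on the reacting atoms, as the reaction is drawn: `C/[CH:2]=[CH:8]/COC/[CH:6]=[C:9](\C(F)(F)F)[CH:5]=[CH2:1]>>C[C@@H:2]1[CH2:1][CH:5]=[C:9](C(F)(F)F)[C@@H:6]2COC[C@H:8]21`. A trifluoromethyl group sits on C9 and a methyl group on C2, while C1 is a methylene end. C5, C6 and C8 each carry one hydrogen. C6 and C8 also carry the two ends of a chain of three atoms, a methylene, an oxygen and a methylene, and that chain ties the two reacting parts of the one molecule to each other.

As drawn, from left to right, this step is an intramolecular Diels-Alder reaction.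

The reactant is an open chain with three carbon-carbon double bonds. Two of them, C1-C5 and C9-C6, are joined through the single bond C5-C9 and make up the diene, with C1 and C6 at its ends. The remaining one, C2-C8, is the dienophile. Two bonds form: C1-C2 joins the methylene end to the carbon with the methyl group, and C6-C8 joins the two carbons that carry the chain. In the same step, C1-C5, C9-C6 and C2-C8 each drop to a single bond, and C5-C9 rises to a double bond.

The product has two new rings. One is a six-membered all-carbon ring of C1, C2, C8, C6, C9 and C5. The other is a five-membered ring of C6, C8, the two methylene carbons and the oxygen, and the two rings share C6-C8. In the six-membered ring, C9 bears the trifluoromethyl group, C5 its hydrogen, C2 the methyl group and a hydrogen, and C1 two hydrogens.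

Gas phase, electronic energies, barriers from the reactant at its lowest located minimum; the geometries come from B3LYP-D3(BJ)/def2-SVP. From B3LYP/def2-SVP to B3LYP-D3(BJ)/def2-SVP this step's barrier goes from 25.3 kcal/mol to 18.4 kcal/mol: by -6.9 kcal/mol. Over 329 steps of the class, computed alike, that change has a median of -7.3 kcal/mol; its middle eight tenths run from -9.0 kcal/mol to -4.6 kcal/mol: this step lies inside that span. The barrier at B3LYP/def2-SVP with the class's median added came within 2.7 kcal/mol of the barrier at B3LYP-D3(BJ)/def2-SVP in eight of ten or more of these steps: allow for as much on a next step of the class. Tried on this step: 18.0 kcal/mol expected, 18.4 kcal/mol found at B3LYP-D3(BJ)/def2-SVP: off by 0.4 kcal/mol, inside the allowance.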